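`Clc1ccc([N:5]=[N+:3]=[N-:2])cc1.C[C:7]#[C:4]Br`

N5-C7 and N2-C4 are the two bonds that have to be made in `Clc1ccc([N:5]=[N+:3]=[N-:2])cc1.C[C:7]#[C:4]Br>>C[c:7]1[n:5](-c2ccc(Cl)cc2)[n:3][n:2][c:4]1Br`, and as the structures are drawn, no bond is broken outright. N5 is the azide nitrogen that carries the aryl ring, and N2 is the terminal nitrogen of the same chain. C7 and C4 are the two carbons of the triple bond. N3-N2 is drawn as a double bond in the azide and as a ring bond in the product. C7-C4 is drawn as a triple bond in the alkyne and as a ring bond in the product.

The first reactant, `[N-:2]=[N+:3]=[N:5]c1ccc(Cl)cc1`, is para-chlorophenyl azide: a chain of three nitrogens, N5, N3 and N2, attached through N5 to a benzene ring that bears chlorine at the para position. As drawn, N3 has a formal positive charge and N2 a formal negative charge. The second reactant, `C[C:7]#[C:4]Br`, is a bromoalkyne: C7 bears a methyl group, C4 bears bromine, and neither alkyne carbon bears hydrogen.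

The product, `C[c:7]1[c:4](Br)[n:2][n:3][n:5]1-c1ccc(Cl)cc1`, is a triazole, a five-membered ring of three nitrogens and two carbons. Its ring runs from C7 through N5, N3, N2 and C4 and back to C7. The para-chlorophenyl group stays on N5, now a ring nitrogen, and the methyl group stays on C7, so these two groups stand on neighbouring ring atoms. The bromine stays on C4, which lies between C7 and N2. The chlorine stays on the benzene ring, outside the new ring.

A card of this reaction's class is counted over 56 reactions that we have computed ourselves, each with a path that joins its two ends; each is, as drawn, a 1,3-dipolar cycloaddition of an azide to an alkyne; all of them pair an azide with an internal alkyne or ethyne. Energies are electronic energies at ωB97M-V/def2-TZVP//B3LYP-D3(BJ)/def2-SVP in the gas phase; a barrier counts from the separated molecules. Eight of ten barriers of the card lie between 15.1 kcal/mol and 21.6 kcal/mol; the median is 20.0 kcal/mol. The card's test on itself: each member is left out in turn and given the median of the others; the mean absolute error is 2.0 kcal/mol, and 75% of the estimates lie within two kcal/mol. Left out in its turn, this reaction is given 19.9 kcal/mol. The calculation gives a barrier of 21.4 kcal/mol. This barrier lies inside the span in which eight of ten of the card's barriers lie. The estimate is 1.5 kcal/mol too low; this miss is about as large as the card's mean error, 2.0 kcal/mol. At the saddle point, N5-C7 measures 2.15 Å to 2.30 Å in eight of ten of the card's reactions, 2.23 Å by the card's estimate and 2.29 Å in the calculation; N2-C4 measures 2.12 Å to 2.25 Å in eight of ten of the card's reactions, 2.16 Å by the card's estimate and 2.14 Å in the calculation. The saddle point is early, judged by how far the bond changes have come.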